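The benzyl member: `c1ccc(C[N+:9]([BH3-:8])=[CH2:2])cc1>>c1ccc(C[N:9]([BH2:8])[CH3:2])cc1`

The 4-methoxyphenyl member: `COc1ccc([N+:9]([BH3-:8])=[CH2:2])cc1>>COc1ccc([N:9]([BH2:8])[CH3:2])cc1`

Read from left to right, both reactions drawn here are of one class: each is a hydride shift from boron to carbon in the Lewis adduct of a borane and an imine.

Same in both: a boron atom, B8, carries three hydrogens and is bonded to N9, and N9 is double-bonded to the methylene carbon C2. N9 has a formal plus charge, B8 a formal minus charge. One of the three hydrogens on B8 is H8, the atom that changes partner. In the same step the H8-C2 bond forms, the B8-H8 bond breaks, and C2-N9 drops to a single bond.

The one thing changed is the third substituent on N9. In the benzyl member, a methylene carbon stands between N9 and a phenyl ring. In the 4-methoxyphenyl member, the ring is bonded to N9 directly, with a methoxy group on the ring carbon opposite that bond. The changed group is therefore on N9, the atom next to both B8 and C2; no bond from N9 to H8 is drawn at either end.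

The products carry no formal charges. C2 is now a methyl group on N9, and B8 stays bonded to N9 with two hydrogens. The third substituent on N9 is the benzyl group in one product and the 4-methoxyphenyl group in the other.

The geometries come from B3LYP-D3(BJ)/def2-SVP for both kinds of energy, the harmonic frequencies from the same level; at 1.0 kcal/mol or less a gap counts as too close to call; the level and the medium stay the same throughout: B3LYP-D3(BJ)/def2-SVP, in the gas phase; the zero of both barriers is the reactant at its lowest located minimum; the zero-point-corrected energy is the electronic energy plus the zero-point energy of the harmonic vibrations.

In electronic energy the barrier is 30.3 kcal/mol for the benzyl member and 28.0 kcal/mol for the 4-methoxyphenyl member; the gap is 2.3 kcal/mol, and the lower barrier is the 4-methoxyphenyl member's.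

The barriers in the zero-point-corrected energy are 28.8 kcal/mol for the benzyl member and 26.4 kcal/mol for the 4-methoxyphenyl member; the gap is 2.4 kcal/mol, and the lower barrier is the 4-methoxyphenyl member's.

The change from electronic energy to the zero-point-corrected energy moves the benzyl member's barrier by -1.5 kcal/mol and the 4-methoxyphenyl member's by -1.6 kcal/mol; with its sign, as the 4-methoxyphenyl member's barrier less the benzyl member's, the gap reads -2.3 kcal/mol and then -2.4 kcal/mol: a move of 0.1 kcal/mol.

Taking the counted pairs of the class together, 130 pairs of 95 reactions, a single barrier moves by a median of 1.4 kcal/mol, the gap of a pair by a median of 0.2 kcal/mol, signs left aside; eight of ten gaps stay within 0.4 kcal/mol; the order that is called in electronic energy, in 83 pairs, stands in the zero-point-corrected energy in 80, is turned round in none and is too close to call in 3; the count takes in this pair too.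

For a further pair of this class, the gap in electronic energy stands for the gap in the zero-point-corrected energy, give or take 0.4 kcal/mol in eight cases of ten; the barriers themselves move at least twice as far: 1.4 kcal/mol in the median against 0.2 kcal/mol; none of these numbers says how accurate the harmonic treatment is.

Here the gap moves by 0.1 kcal/mol, which is within the allowance of 0.4 kcal/mol; and the order stands: the lower barrier is the 4-methoxyphenyl member's in electronic energy and in the zero-point-corrected energy.

How often such an estimate holds was counted on some computed cases of the class; for further cases it may hold less often.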